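Look at this step with me: `CO/[CH:1]=[CH:5]/[CH:6]=[CH:7]/C.CC(=O)[C:4]#[CH:8]>>CO[C@H:1]1[CH:5]=[CH:6][C@@H:7](C)[CH:8]=[C:4]1C(C)=O`. What catches the eye? The forecaster reasoned that the methoxy group on C1 would push electron density along the chain to the far end at C7, and that C7 would be the most nucleophilic carbon of the diene.

Which molecule is which? Partner A is `C/[CH:7]=[CH:6]/[CH:5]=[CH:1]/OC`, which bears C1, C5, C6 and C7, and partner B is `[CH:8]#[C:4]C(C)=O`, which bears C4 and C8. You can read the changes off the drawing. Two new bonds form, C7-C8 and C1-C4, and the product carries a six-membered ring. C5-C1 and C7-C6 drop to single bonds, C6-C5 rises to a double bond, and the triple bond C8-C4 becomes a double bond.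

Now the other partner. The forecaster reasoned that the acetyl group on C4 would draw density out of the alkyne and that C8 would be the most electrophilic atom of partner B. C7 and C8 should then pair up readily. On that pairing, you would expect C7-C8 to be the shorter forming bond at the transition state, and C1-C4 should be the longer one.

How high should the climb be? The forecaster argued that the match of the methoxy and acetyl groups would reduce the intrinsic cost. It thought that an alkyne would be a somewhat poorer partner than an alkene, and that the methyl group on C7 would add a little cost. Bringing two molecules together should carry an entropic price, so the free-energy barrier should stand above the electronic one.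

And which way should the transition state lean? The forecaster reasoned that two strong sigma bonds would form at the expense of weaker pi bonds, so the step should release much energy. It concluded that the transition state should look like the separated molecules, with both forming bonds still long, and that it should be early.

The step drawn here, read from left to right, is a Diels-Alder reaction with an alkyne as the dienophile. Turning an acyl group about its bond to the alkyne carbon can give more than one saddle point, and only one of them is given here, so its barrier is not shown to be the lowest; in a check of twelve reactions of ester and ketone alkynes (b3lyp-d3bj with def2-svp, three starts each, one group turned) two or three were found, the next about as high as the lowest on ten.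

Start with the energies. For these, the setting, unless another is named: free energy (harmonic, 1 atm), ωB97M-V/def2-TZVP//B3LYP-D3(BJ)/def2-SVP, the gas phase, with a barrier measured from the separated molecules. Across the whole step you get a reaction energy of -42.3 kcal/mol between the separate, relaxed molecules of the two sides, in free energy (harmonic, 1 atm) at ωB97M-V/def2-TZVP//B3LYP-D3(BJ)/def2-SVP in the gas phase. The climb comes out as a barrier of 30.5 kcal/mol above the separated molecules, in free energy (harmonic, 1 atm) at ωB97M-V/def2-TZVP//B3LYP-D3(BJ)/def2-SVP in the gas phase. The blind forecast of 28.0 kcal/mol for the barrier in free energy (harmonic, 1 atm) above the separated molecules at ωB97M-V/def2-TZVP//B3LYP-D3(BJ)/def2-SVP in the gas phase came out 2.5 kcal/mol too low.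

Where do the forming bonds stand at the transition state? The optimised structure has a C7-C8 distance of 2.04 Å at the transition state. The forecast of 2.15 Å for C7-C8 came out 0.11 Å too long, which counts as a hit. At the methoxy carbon, you find a C1-C4 distance of 2.65 Å. The forecast of 2.45 Å for C1-C4 came out 0.20 Å too short. For scale, the finished ring has a C7-C8 distance of 1.50 Å at the product end of the path and a C1-C4 distance of 1.51 Å.

What about the orbitals of the two partners? The calculation places the HOMO of partner A at -5.5 eV at B3LYP-D3(BJ)/def2-SVP and the LUMO of partner B at -1.8 eV at B3LYP-D3(BJ)/def2-SVP. For the opposite pairing, it has the HOMO of partner B at -7.4 eV at B3LYP-D3(BJ)/def2-SVP and the LUMO of partner A at -0.3 eV at B3LYP-D3(BJ)/def2-SVP. The gap from the HOMO of partner B to the LUMO of partner A at B3LYP-D3(BJ)/def2-SVP, 7.1 eV, is larger than the gap from the HOMO of partner A to the LUMO of partner B at B3LYP-D3(BJ)/def2-SVP, 3.8 eV. How much charge moves between the partners? Note first that the bond orders are of Wiberg's kind, in the IAO basis and the charges are IAO charges, at B3LYP-D3(BJ)/def2-SVP. Partner A has given up 0.23 e of charge at the transition state, and partner B has taken up 0.23 e of charge at the transition state.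

Now for the bond orders. In the old diene chain you see a C6-C5 bond order of 1.35 at the transition state, a C7-C6 bond order of 1.42 and a C5-C1 bond order of 1.49. The old alkyne bond stands at a C8-C4 bond order of 2.41. For the forming bonds, the bond order of C7-C8 at the transition state, 0.43, is larger than that of C1-C4, 0.14. Along the path the bonds change in one stage, and along the path C1-C4 lags behind C7-C8.

How far has each forming bond come? C7-C8 has made 41% of its change in bond order at the transition state, and C1-C4 has made 14% of its change in bond order. On average the two forming bonds stand at 28% of their change in bond order, with a synchronicity of 0.51 at the transition state. The blind forecast that the transition state would be early holds: this is an early transition state.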